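`C/N=C1\S/C(=C\c2c[c:3]([CH3:7])[n:2](-[c:1]3[cH:4]cc(F)c[c:10]3[F:8])[c:6]2[CH3:9])C(=O)N1CCOC` is case A. Start at the methoxyethyl chain on the ring nitrogen of the thiazolidinone, hop across that ring to its exocyclic double bond, then take the single methine carbon onto a pyrrole, and walk around to N2, where the difluorophenyl ring hangs off through C1. The origin of the structures and energies is OrbMol v2, which is a neural network potential. `CCS(=O)(=O)c1ccc(Oc2cc[c:14]([F:20])[c:16](-[c:15]3[c:17]([CH3:11])on[c:18]3[CH3:19])[cH:12]2)c(-c2cn(C)c(=O)c3cncn23)c1` is case B. Okay, same walk here: start at the ethylsulfonyl group, cross the first benzene ring to the ether oxygen, enter the second benzene ring, and stop at C16, which holds the isoxazole through C15. In each the step is a biaryl-type turn through the plane. Around N2-C1 of case A, C6 bears a methyl group, C3 bears a methyl group, C4 bears a hydrogen and C10 bears a fluorine. Of the four atoms beside the axis of case B, C12 bears a hydrogen, C14 bears a fluorine, C17 bears a methyl group and C18 bears a methyl group. Both axes have the same set of neighbours, then, and the difference sits in the axis atom of the azole ring: pyrrole nitrogen N2 in case A, isoxazole carbon C15 in case B.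

Now the geometry. In the flat form of case A C3 lines up with C4, and C6 with C10. The angle between the two ring planes of case A is about 75° at the start, 5° at the saddle point and about 75° at the end. Where C3 of case A passes C4, H7···H4 closes to 1.85 Å at the saddle point. Where C6 of case A passes C10, the nearest approach is H9···F8 at 2.23 Å. At the saddle point N2-C1 of case A comes to 1.44 Å; it is 1.42 Å at the start and 1.42 Å at the end. At the saddle point the angle C6-N2-C1 of case A comes to 129°; it is 125° at the start and 125° at the end. The potential mimics ωB97M-V with def2-TZVPD. Going through the plane brings C14 of case B past C17 and C12 past C18. The angle between the two ring planes of case B is about 45° at the start, 3° in the transition state and about 50° at the end. Where C14 of case B passes C17, F20···H11 closes to 2.37 Å at the saddle. At the transition state, where C12 of case B meets C18, H12···H19 is down to 2.04 Å. C16-C15 of case B reads 1.48 Å at the saddle point, against 1.47 Å at the start and 1.47 Å at the end. The angle C12-C16-C15 of case B is 120° at the start, 120° in the transition state and 121° at the end.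

The scale is gas-phase electronic energy, from the first minimum. The computation yields a climb of 24.4 kcal/mol to the saddle point for case A and a saddle point 5.9 kcal/mol above the start for case B. Each barrier comes from one starting conformer only. End minus start of case A comes to 0.1 kcal/mol, and the two count as level. The step of case B ends 1.7 kcal/mol above its start. The profile also gives 4.2 kcal/mol for the reverse step of case B. Case B passes over a barrier 18.5 kcal/mol lower than that of case A. The far ends of the two drawings differ as well: a thiazolidinone arm on the pyrrole in case A, an aryl ether on the benzene ring in case B. These are different molecules, so a gap in barrier need not come from the axis alone. Each saddle point above belongs to the path through the plane with the atom pairs listed earlier. A single way over the top was computed for each molecule, and more may exist.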